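This case opens with the structures as drawn, where the substituents on the reacting atoms can be read directly: `CC(=O)[C:4]#[N+:8][S-:3].C[C:6](c1c(F)c(F)c(F)c(F)c1F)=[O:2]>>CC(=O)[C:4]1=[N:8][S:3][O:2][C@@:6]1(C)c1c(F)c(F)c(F)c(F)c1F`. Partner A is `CC(=O)[C:4]#[N+:8][S-:3]`, which bears S3, C4 and N8, and partner B is `C[C:6](=[O:2])c1c(F)c(F)c(F)c(F)c1F`, which bears O2 and C6. An acetyl group sits on C4, and S3 is the terminal atom, bonded to N8. C6 is a carbonyl carbon that carries a methyl group and a phenyl ring bearing five fluorine atoms, and O2 is its carbonyl oxygen. As drawn, from left to right, this step is a 1,3-dipolar cycloaddition of a nitrile sulfide to a carbonyl group. This way round is one of two ways in which these two partners could add; calculation alone does not settle which way such partners take in an experiment.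

Two bonds form, C4-C6 and S3-O2. The product as drawn holds a five-membered ring. C4-N8 is drawn triple in partner A and double in the product, while C6-O2 drops to a single bond. Nothing in these drawings tells us how the path passes between the two ends. How long are the forming bonds at the transition state, and how far have they come?

The optimised structure has C4-C6 at 1.96 Å and S3-O2 at 2.40 Å at the transition state. The product end of the path has a C4-C6 distance of 1.55 Å at the product end of the path and an S3-O2 distance of 1.71 Å. For the changes in bonding, bond orders are Wiberg bond orders in the IAO basis and charges are IAO charges, at B3LYP-D3(BJ)/def2-SVP. C4-C6 has covered 47% of the way to its product bond order at the transition state, and S3-O2 has covered 35% of the way to its product bond order. Across the whole pair, the two forming bonds have made 41% of their change in bond order on average. The two drawn multiple bonds stand at a C4-N8 bond order of 1.95 and a C6-O2 bond order of 1.46. The saddle point is central, and along the path the bonds change in one stage.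

Which partner gives electrons to the other? Partner A has given up 0.21 e of charge at the transition state, and partner B has taken up 0.21 e of charge at the transition state. The terminal atom of partner A offers a closer view, with S3 with a charge of 0.02 e at the reactant end of the path beside S3 with a charge of 0.34 e at the transition state.

How high is the step, and what does it cost to bend each partner into shape? For the energies, unless the sentence names something else, read every energy as electronic energy at ωB97M-V/def2-TZVP on geometries from B3LYP-D3(BJ)/def2-SVP in the gas phase and every barrier as measured from the complex of the two partners. The calculation gives a barrier that comes to 22.9 kcal/mol above the complex of the two partners, in electronic energy at ωB97M-V/def2-TZVP//B3LYP-D3(BJ)/def2-SVP in the gas phase. On the cost of shaping the partners, the electronic distortion energy of partner B at B3LYP-D3(BJ)/def2-SVP in the gas phase, 14.1 kcal/mol, is smaller than that of partner A, 23.1 kcal/mol. Set against these costs is an electronic interaction energy of -25.3 kcal/mol between the two distorted partners at the transition state at B3LYP-D3(BJ)/def2-SVP in the gas phase. Where does the step end? The path closes with a -22.9 kcal/mol reaction energy between the minima at the two ends of the path, in electronic energy at ωB97M-V/def2-TZVP//B3LYP-D3(BJ)/def2-SVP in the gas phase.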